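The forecaster saw `n1ccccc1[C@H]1[N:8](CC=C)[C@@H](CC([C@@H]1C(=O)OC)=O)c1ccccn1.[CH3:2][Cl:6]>>C=CC[N@+:8]1([CH3:2])[C@H](c2ccccn2)[C@@H](C(=O)OC)C(=O)C[C@H]1c1ccccn1.[Cl-:6]` and reasoned that the lone pair on N8 should attack C2 from the back and expel chloride.

What happens here is a substitution of halide by a tertiary amine.

What do the structures show? The substrate has a six-membered ring with a ketone, and an ester stands on the ring carbon beside that ketone. The two ring carbons bonded to N8 each carry a pyridyl group, and N8 also carries an allyl group. N8-C2 forms and C2-Cl6 breaks. In the product, N8 bears four carbon substituents and a formal positive charge.

How hard should the step be? The forecaster reasoned that two neutral partners give a cation and an anion. It judged that this separation of charge should raise the barrier. It reasoned that the incoming methyl group would have to squeeze between the pyridyl groups and the allyl arm. It assumed that N8 would have to pyramidalise further on becoming a quaternary centre. The forecaster expected the pyridyl groups, the ketone and the ester to lower the nucleophilicity of N8. It argued that the polarisability of so large a molecule would stabilise the developing ion pair. Weak contacts between the departing chloride and nearby hydrogens might help too.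

And the two bonds? The forecaster judged that the transition state would be late. It expected C2-Cl6 to be stretched beyond its normal length. It reasoned that the pyridyl groups and the allyl arm would hold the forming N8-C2 bond long.

The neural network potential OrbMol v2 supplied coordinates and energies. The measure is gas-phase electronic energy, from the complex of both partners, if nothing else is said.

Now the height of the step. The calculation gives a barrier of 34.4 kcal/mol. The blind guess of 29.0 kcal/mol for the barrier was 5.4 kcal/mol too low. One initial conformer underlies the barrier.

What does the saddle point look like? GFN2-xTB yielded both the charges and the Wiberg bond orders. The two changing bonds appear there as N8-C2 with a bond order of 0.43 at the saddle and C2-Cl6 with a bond order of 0.48.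

What of the charge? The substrate has given up charge at the transition state, and the chloromethane has taken up charge at the saddle point.

Next comes the bond to chlorine. The optimised structures give a C2-Cl6 length of 1.79 Å at the reactant end and C2-Cl6 measuring 2.36 Å at the saddle. The guess of 2.42 Å for C2-Cl6 proved 0.06 Å too long.

The bond to nitrogen remains. Here the optimised structures show an N8-C2 separation of 1.50 Å at the path's end and N8-C2 measuring 1.94 Å in the transition structure. The guess of 2.00 Å for N8-C2 ended up 0.06 Å too long. The potential was fitted to ωB97M-V with def2-TZVPD.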